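`[CH:4]#[N+:8][CH2-:7].C1C[CH:2]=[CH:6]O1`

What happens to this cycloaddition when the hydrogen on C4 is replaced by an ethyl group?

Let us begin by reading the drawings. The hydrogen member is `[CH:4]#[N+:8][CH2-:7].C1C[CH:2]=[CH:6]O1>>C1C[C@@H:2]2[CH:4]=[N:8][CH2:7][C@@H:6]2O1`, and the ethyl member is `CC[C:4]#[N+:8][CH2-:7].C1C[CH:2]=[CH:6]O1>>CC[C:4]1=[N:8][CH2:7][C@@H:6]2OCC[C@H:2]12`. In both, the open chain runs C4, N8, C7. C4 is triply bonded to N8 and carries the group that varies. N8 bears a formal positive charge, and C7 is a methylene end with a formal negative charge. The other molecule is the same dihydrofuran in both members. Its C2 carries a ring methylene, and its C6 carries the ring oxygen. Two bonds form, C4-C2 and C7-C6, and C2-C6 drops to a single bond. So the varied group sits directly on an atom that gains a bond.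

From these structures, what would one expect? The forecaster reasoned that the chain was an electron-rich dipole and that the ring was electron-rich as well. It reasoned that their frontier orbitals were poorly matched from the outset. The forecaster expected an ethyl group on C4 to raise both frontier orbitals of the dipole and to widen the gap to the ring. An ethyl group should also stabilize the starting dipole a little, and that stabilization would have to be given up on the way to the transition state. The ethyl group should also stand in the way as C4 approaches C2, while a hydrogen would not. The forecaster concluded that the hydrogen member would have the lower barrier, with the ethyl member above it by a gap of a definite size.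

Now we can turn to the calculation. Unless the sentence names something else, read every energy as electronic energy at ωB97M-V/def2-TZVP on geometries from B3LYP-D3(BJ)/def2-SVP in the gas phase and every barrier as measured from the separated molecules. The blind forecast that the hydrogen member would have the lower barrier does not hold: the barrier in electronic energy above the separated molecules at ωB97M-V/def2-TZVP//B3LYP-D3(BJ)/def2-SVP in the gas phase for the hydrogen member, 10.7 kcal/mol, is higher than that for the ethyl member, 9.2 kcal/mol. Going from the hydrogen member to the ethyl member, the barrier in electronic energy above the separated molecules at ωB97M-V/def2-TZVP//B3LYP-D3(BJ)/def2-SVP in the gas phase of the ethyl member lies 1.5 kcal/mol below that of the hydrogen member. On the size of that gap, the blind forecast of 2.0 kcal/mol for the gap by which the hydrogen member would lie below the other, both barriers taken in electronic energy above the separated molecules at ωB97M-V/def2-TZVP//B3LYP-D3(BJ)/def2-SVP in the gas phase, came out 3.5 kcal/mol too large.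

Next come the transition states, beginning at C4-C2, the new bond on the atom that carries the varied group. The bond orders are of Wiberg's kind, in the IAO basis, at B3LYP-D3(BJ)/def2-SVP. Setting the two members side by side, the two members are about the same in the C4-C2 distance, the mean share of their change in bond order that the two forming bonds have made and the synchronicity, all at the transition state. At the methylene end, the new bond is C7-C6, and there C7-C6 at the transition state of the ethyl member, 2.48 Å, is longer than that bond at the transition state of the hydrogen member, 2.42 Å.

Now read the two new bonds against each other within each member. C4-C2 at the transition state of the hydrogen member, 2.42 Å, and C7-C6, 2.42 Å, are about the same, and C7-C6 and C4-C2 are about equally far along at the transition state of the hydrogen member. C7-C6 at the transition state of the ethyl member, 2.48 Å, is longer than C4-C2, 2.43 Å, and at the transition state of the ethyl member, C7-C6 and C4-C2 are about equally far along. Along the path, the transition state is early in both members.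

The step ends in the fused bicyclic product, with a carbon-nitrogen double bond at C4. For that end point, the reaction energy in electronic energy between the separate, relaxed molecules of the two sides at ωB97M-V/def2-TZVP//B3LYP-D3(BJ)/def2-SVP in the gas phase for the hydrogen member, -76.8 kcal/mol, is higher than that for the ethyl member, -78.8 kcal/mol. For a second reading of the two barriers, the barrier in electronic energy above the separated molecules at B3LYP-D3(BJ)/def2-SVP in the gas phase for the hydrogen member, 7.5 kcal/mol, is higher than that for the ethyl member, 5.8 kcal/mol.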